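`N#Cc1cccc(-c2ccc[c:9](-[c:3]3[n:2][o:4][c:5](=O)[o:7]3)c2)c1`

The bonds to be made and broken lie among C9, N2, C3, O4, C5 and O7, labelled in this reaction: `N#Cc1cccc(-c2ccc[c:9](-[c:3]3[n:2][o:4][c:5](=O)[o:7]3)c2)c1>>N#Cc1cccc(-c2ccc[c:9]([N:2]=[C:3]=[O:7])c2)c1.O=[C:5]=[O:4]`. As drawn, from left to right, this step is a loss of carbon dioxide from a dioxazolone to an isocyanate (the Lossen type).

What is the reactant? The molecule `N#Cc1cccc(-c2ccc[c:9](-[c:3]3[n:2][o:4][c:5](=O)[o:7]3)c2)c1` is built from two benzene rings joined by a single bond. One ring bears a cyano group meta to that link. The other ring bears, also meta to the link, a five-membered ring of C3, N2, O4, C5 and O7, attached through the bond between C9 and C3. Within the five-membered ring, C3 is double-bonded to N2 and single-bonded to O7, N2 is bonded to O4, and C5 stands between O4 and O7 and carries a carbonyl oxygen outside the ring.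

Which bonds are lost? Three bonds break: C9-C3, N2-O4 and C5-O7. The five-membered ring is cut at two places and is cut off from the benzene ring as well.

Which bond is new? One bond forms: C9-N2. The cyano group and the link between the benzene rings stay as drawn.

Which bonds change in order? C3-O7 rises to a double bond, and O4-C5 rises to a double bond.

What stands on the right? In `N#Cc1cccc(-c2ccc[c:9]([N:2]=[C:3]=[O:7])c2)c1` the benzene ring bears nitrogen N2 at C9, and C3 stands between two double bonds, to N2 and to O7. The second product, `O=[C:5]=[O:4]`, is a separate molecule, with C5 double-bonded to each of its two oxygens.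

Barriers from the reactant at its lowest located minimum, in electronic energy, in the gas phase, on geometries optimised at B3LYP-D3(BJ)/def2-SVP. This step's barrier reads 42.4 kcal/mol at B3LYP-D3(BJ)/def2-SVP and 37.9 kcal/mol at B3LYP-D3(BJ)/def2-TZVP, a move by -4.5 kcal/mol. Among the 132 steps of its class computed alike the median move is -3.9 kcal/mol; between -4.5 kcal/mol and -3.1 kcal/mol lie eight of ten: this step lies at the lower edge of that span. What to allow for on a next step of this class computed alike: 0.8 kcal/mol around the barrier at B3LYP-D3(BJ)/def2-SVP with the class's median added, as in eight of ten or more of these steps. On this step itself 42.4 kcal/mol with the median added gives 38.5 kcal/mol, 0.6 kcal/mol from the 37.9 kcal/mol at B3LYP-D3(BJ)/def2-TZVP: within that allowance. On the same geometries the more reliable ωB97M-V/def2-TZVP gives this step a barrier of 45.0 kcal/mol.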